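How high is the barrier of this step, and which of its many numbers should I call the barrier?

Start with the drawing, because the structures come before any number: `Clc1ccccc1[N:8]=[N+:2]=[N-:7].C=CC(=O)[CH:5]=[CH2:9]>>C=CC(=O)[C@@H:5]1[N:8](c2ccccc2Cl)[N:2]=[N:7][CH2:9]1`. On the azide, N8 carries the aryl ring, with chlorine on the ring carbon next to the one bearing N8. N2 is the central nitrogen and N7 the terminal one. On the ketone, C5 carries the carbonyl group and C9 is the methylene end of the same vinyl group. The second vinyl group stands on the far side of the carbonyl and keeps its double bond. N8-C5 and N7-C9 are the two new bonds, and they close a ring of five atoms.

As drawn, from left to right, this step is a 1,3-dipolar cycloaddition of an azide to an alkene.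

Now think as the forecaster did, from the structures alone. The forecaster reasoned that the carbonyl group would make the alkene electron-poor. It reasoned that the azide would donate into the alkene's empty orbital. The forecaster thought the chlorine would blunt the azide slightly and raise the barrier slightly. The forecaster reasoned that pi bonds of carbon and nitrogen would give way to sigma bonds. The step should therefore end clearly below its start.

Now we need a convention for the energies: unless the sentence names something else, read every energy as electronic energy at ωB97M-V/def2-TZVP on geometries from B3LYP-D3(BJ)/def2-SVP in the gas phase and every barrier as measured from the separated molecules. On that footing the step has a barrier that comes to 14.0 kcal/mol above the separated molecules, in electronic energy at ωB97M-V/def2-TZVP//B3LYP-D3(BJ)/def2-SVP in the gas phase. The blind forecast of 21.0 kcal/mol for the barrier in electronic energy above the separated molecules at ωB97M-V/def2-TZVP//B3LYP-D3(BJ)/def2-SVP in the gas phase came out 7.0 kcal/mol too high.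

That is one barrier of several, so let us walk through the kinds of energy. Next along the line comes a barrier that comes to 15.2 kcal/mol above the separated molecules, in electronic energy with zero-point energy at ωB97M-V/def2-TZVP//B3LYP-D3(BJ)/def2-SVP in the gas phase. The enthalpy of activation is the heat content of the transition state minus that of the starting molecules, with the vibrational and thermal terms included. For this step the calculation has a barrier that comes to 14.6 kcal/mol above the separated molecules, in enthalpy at ωB97M-V/def2-TZVP//B3LYP-D3(BJ)/def2-SVP in the gas phase. The following kind gives a barrier that comes to 28.4 kcal/mol above the separated molecules, in free energy (harmonic, 1 atm) at ωB97M-V/def2-TZVP//B3LYP-D3(BJ)/def2-SVP in the gas phase. Treating the low modes separately gives a barrier that comes to 29.2 kcal/mol above the separated molecules, in free energy (low modes after Grimme, 1 atm) at ωB97M-V/def2-TZVP//B3LYP-D3(BJ)/def2-SVP in the gas phase. The other standard state gives a barrier that comes to 26.6 kcal/mol above the separated molecules, in free energy (harmonic, 1 M) at ωB97M-V/def2-TZVP//B3LYP-D3(BJ)/def2-SVP in the gas phase. With the low modes treated separately, it gives a barrier that comes to 27.3 kcal/mol above the separated molecules, in free energy (low modes after Grimme, 1 M) at ωB97M-V/def2-TZVP//B3LYP-D3(BJ)/def2-SVP in the gas phase.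

Then ask where the count begins. The other starting point is the complex that the two partners form. From there the calculation has a barrier that comes to 20.6 kcal/mol above the complex of the two partners, in electronic energy at ωB97M-V/def2-TZVP//B3LYP-D3(BJ)/def2-SVP in the gas phase. The same zero also carries a barrier that comes to 22.6 kcal/mol above the complex of the two partners, in free energy (low modes after Grimme, 1 atm) at ωB97M-V/def2-TZVP//B3LYP-D3(BJ)/def2-SVP in the gas phase. Counted from the complex of the two partners the barrier in electronic energy at B3LYP-D3(BJ)/def2-SVP in the gas phase is 8.6 kcal/mol higher than counted from the separated molecules. One caution: in a basis of this size each partner borrows the other's basis functions once the two are close, which lowers the complex and the transition state by a few kcal/mol against the separated molecules (basis-set superposition).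

Finally, see where the step leads. The path closes with a reaction energy of -23.3 kcal/mol between the minima at the two ends of the path, in electronic energy at ωB97M-V/def2-TZVP//B3LYP-D3(BJ)/def2-SVP in the gas phase. It also carries a reaction energy of -16.8 kcal/mol between the minima at the two ends of the path, in electronic energy at B3LYP-D3(BJ)/def2-SVP in the gas phase. Last stands a reaction energy of -30.1 kcal/mol between the separate, relaxed molecules of the two sides, in electronic energy at ωB97M-V/def2-TZVP//B3LYP-D3(BJ)/def2-SVP in the gas phase. The blind forecast of -30.0 kcal/mol for the reaction energy in electronic energy between the separate, relaxed molecules of the two sides at ωB97M-V/def2-TZVP//B3LYP-D3(BJ)/def2-SVP in the gas phase came out 0.1 kcal/mol too high, which counts as a hit.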